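`C[C:6](C)=[N+:7](c1ccco1)[BH3-:5]>>C[CH:6](C)[N:7](c1ccco1)[BH2:5]`

`C[C:6](C)=[N+:7](Cc1ccccc1)[BH3-:5]>>C[CH:6](C)[N:7](Cc1ccccc1)[BH2:5]`

As drawn, from left to right, either reaction is a hydride shift from boron to carbon in the Lewis adduct of a borane and an imine.

The single change between the two structures is the group on N7: a furan ring in the 2-furyl member, a benzyl group in the benzyl member. In the 2-furyl member, the ring carbon next to the ring oxygen is bonded directly to N7; in the benzyl member, a methylene carbon stands between N7 and a phenyl ring. The furan ring has five atoms, one of them oxygen, and the phenyl ring has six carbon atoms. The remainder of each reactant is the same: an imine of acetone whose nitrogen is bonded to boron. N7 carries a formal positive charge and is double-bonded to C6, which bears two methyl groups. B5 carries a formal negative charge and three hydrogens, one of them H5. In both reactions the H5-C6 bond forms and the B5-H5 bond breaks, and C6-N7 drops to a single bond. The changed group thus sits directly on N7, bonded to an atom that is itself bonded to both C6 and B5, and none of the group's own bonds form or break. Each product is a neutral aminoborane: N7 bears the unchanged group, an isopropyl group built on C6 and H5, and B5 with its two remaining hydrogens.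

The zero of both barriers is the reactant at its lowest located minimum; the kind of energy and the medium stay the same throughout: electronic energy, in the gas phase; which barrier is the lower is said only for gaps over 1.0 kcal/mol; the energies at both levels rest on the geometries optimised at B3LYP-D3(BJ)/def2-SVP.

For the 2-furyl member the barrier at B3LYP-D3(BJ)/def2-SVP is 23.2 kcal/mol, for the benzyl member it is 27.2 kcal/mol: the 2-furyl member has the lower one, by 4.0 kcal/mol.

At B3LYP-D3(BJ)/def2-TZVP the calculation gives 23.0 kcal/mol for the 2-furyl member and 27.1 kcal/mol for the benzyl member; the gap is 4.1 kcal/mol, and the lower barrier is the 2-furyl member's.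

The change from B3LYP-D3(BJ)/def2-SVP to B3LYP-D3(BJ)/def2-TZVP moves the 2-furyl member's barrier by -0.2 kcal/mol and the benzyl member's by -0.1 kcal/mol; the gap, the benzyl member's barrier less the 2-furyl member's, goes from +4.0 kcal/mol to +4.1 kcal/mol: a move of 0.1 kcal/mol.

With 115 pairs of 80 reactions of this class counted, a barrier's move has a median size of 0.3 kcal/mol, a gap's move one of 0.3 kcal/mol, and eight of ten gaps move by no more than 0.6 kcal/mol; the order that is called at B3LYP-D3(BJ)/def2-SVP, in 75 pairs, stands at B3LYP-D3(BJ)/def2-TZVP in 72, is turned round in none and is too close to call in 3; this pair is among those counted.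

For a further pair of this class, the estimate of the gap at B3LYP-D3(BJ)/def2-TZVP is the gap at B3LYP-D3(BJ)/def2-SVP, to within 0.6 kcal/mol in eight cases of ten; a single barrier moves no further here than a gap: 0.3 kcal/mol in the median against 0.3 kcal/mol; these numbers leave aside how near either level comes to the truth.

This pair's own move of the gap, 0.1 kcal/mol, lies within the 0.6 kcal/mol of eight in ten; and the order stands: the lower barrier is the 2-furyl member's at B3LYP-D3(BJ)/def2-SVP and at B3LYP-D3(BJ)/def2-TZVP.

How often such an estimate holds was counted on some computed cases of the class; for further cases it may hold less often.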